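Student: What happens along the path in `C/[N:3]=[N+:2](\C)[N-:4]C(=O)C(F)(F)F.C1COC([C:9]#[CH:8])O1>>C[N:3]1[N:2](C)[N:4](C(=O)C(F)(F)F)[CH:8]=[C:9]1C1OCCO1`?

Tutor: That is worth walking through slowly, one structure at a time, so keep the drawing beside you as we go. Start with the bonds that have to be made, N3-C9 and N4-C8. Of bonds to be broken outright the drawing has none. Drawn double on the left, N3-N2 drops to a single bond. C9-C8, drawn triple on the left, stands as a double bond on the right.

Now read the groups. On the left, N3, N2 and N4 form a chain of three nitrogens, with the formal plus charge on N2 and the formal minus charge on N4. N3 and N2 each carry a methyl group, and N4 carries the trifluoroacetyl group. In the other molecule, C8 carries its one hydrogen, and C9 carries a five-membered ring with two oxygens in it. Mind the pairing: N3 goes to the carbon with the ring, C9, and N4 goes to the carbon with the hydrogen, C8. Each end of the nitrogen chain is joined to one alkyne carbon, so a new ring closes on the right, and the formal charges are gone there.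

The step drawn here, read from left to right, is a 1,3-dipolar cycloaddition of an azimine to an alkyne.

Let us walk along the path from the reactant end, watching the same four atoms. Unless something else is named, an energy here is an electronic energy at B3LYP-D3(BJ)/def2-SVP in the gas phase, and a barrier is counted from the complex of the two partners. By bond order is meant the Wiberg bond order in the IAO basis. Take N3 with C9 and N4 with C8: at 4% of the stretch of the path in which the bonds change the electronic energy at B3LYP-D3(BJ)/def2-SVP in the gas phase is 8.2 kcal/mol above the complex of the two partners, with N3-C9 at 2.60 Å (bond order 0.07), N4-C8 at 2.54 Å (0.07).

At the transition state the reacting atoms N3, N2, N4, C8 and C9 form a ring of five atoms. Where does the transition state lie? The transition state lies at 43% of the stretch of the path in which the bonds change, and judged by how far the bond changes have come, the transition state is early. How high is the barrier? The calculation gives a barrier in electronic energy above the complex of the two partners at B3LYP-D3(BJ)/def2-SVP in the gas phase that comes to 15.4 kcal/mol. Right beside it stands a barrier in electronic energy above the complex of the two partners at ωB97M-V/def2-TZVP//B3LYP-D3(BJ)/def2-SVP in the gas phase that comes to 17.9 kcal/mol. The path has a single stage.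

Return now to the pairs N3 with C9 and N4 with C8: at 49% of the stretch of the path in which the bonds change the electronic energy at B3LYP-D3(BJ)/def2-SVP in the gas phase is 14.8 kcal/mol above the complex of the two partners, with N3-C9 at 2.08 Å (bond order 0.43), N4-C8 at 2.03 Å (0.42). At 49% of that stretch the path is not yet at its end: the energy there lies 66.0 kcal/mol above the minimum at the product end of the path. The step as a whole has a reaction energy of -51.2 kcal/mol in electronic energy between the minima at the two ends of the path at B3LYP-D3(BJ)/def2-SVP in the gas phase.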